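The cyclobutyl member: `C[N:8]([CH2:6][CH:1]=[CH2:3])[C:9](C1CCC1)=[CH2:4]>>C/[N:8]=[C:9](\C1CCC1)[CH2:4][CH2:3][CH:1]=[CH2:6]`. The 2-pyridyl member: `C[N:8]([CH2:6][CH:1]=[CH2:3])[C:9](c1ccccn1)=[CH2:4]>>C/[N:8]=[C:9](\c1ccccn1)[CH2:4][CH2:3][CH:1]=[CH2:6]`. Taken from left to right as drawn, each of the two reactions is a Claisen-type [3,3]-sigmatropic rearrangement of an allyl vinyl or allyl aryl ether, sulfide or amine.

The single change between the two structures is the group on C9: a cyclobutyl ring in the cyclobutyl member, a 2-pyridyl ring in the 2-pyridyl member. On the left-hand side of each reaction stands a tertiary amine: N8 carries a methyl group, the allyl unit C6-C1-C3 with its double bond between C1 and C3, and C9, which is joined by a double bond to the methylene end C4. On the right-hand side N8 is doubly bonded to C9, and C9 bears a chain of C4, C3, C1 and C6 that ends in a double bond between C1 and C6. In both members the right-hand side has the new bond C4-C3, and N8-C6 is lost. C9-N8 rises to a double bond and C6-C1 rises to a double bond, while C4-C9 drops to a single bond and C1-C3 drops to a single bond. On both sides of each reaction the changed group is bonded directly to C9, an atom whose bonds change, and the bonds that form or break lie outside the group.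

The four reaction energies are computed at B3LYP-D3(BJ)/def2-SVP for the gas phase; right-hand side less left-hand side, taken between the reactant and the product, each at its lowest located minimum: that is either member's reaction energy; reaction energies are ranked with their signs, the more negative being the lower, and not ranked at 1.0 kcal/mol or less apart; reactants and products keep the structures optimised at B3LYP-D3(BJ)/def2-SVP, where their harmonic frequencies are computed as well; the conditions behind a free energy are an ideal gas at 1 atm for each molecule, and 298.15 K. The reaction energies in electronic energy are -4.9 kcal/mol (the cyclobutyl member) and -5.2 kcal/mol (the 2-pyridyl member); neither is named as the lower, since 0.3 kcal/mol is too close to call. In free energy the reaction energy of the cyclobutyl member is -7.3 kcal/mol and that of the 2-pyridyl member -6.0 kcal/mol; the cyclobutyl member's reaction energy is the lower of the two, by 1.3 kcal/mol. Run the 2-pyridyl member's reaction forwards and the cyclobutyl member's backwards, on paper: the energy of that exchange is the 2-pyridyl member's reaction energy less the cyclobutyl member's. Between electronic energy and free energy the shifts in reaction energy are -2.4 kcal/mol for the cyclobutyl member, -0.8 kcal/mol for the 2-pyridyl member: the difference goes from -0.3 kcal/mol to +1.3 kcal/mol, a change of 1.6 kcal/mol. For this class the count runs over 1,477 pairs, which draw on 1,515 reactions: the median shift of a reaction energy is 0.7 kcal/mol in size, the median change of a difference 0.6 kcal/mol; eight in ten differences change by 1.2 kcal/mol or less; 1,083 pairs can be ranked in electronic energy, and in free energy the ranking is unchanged in 939, reversed in none and lost, as too close, in 144; the pairs counted for the class include this pair. If a pair is a new one of this class, carry the difference in electronic energy over unchanged; eight times out of ten the difference in free energy lies within 1.2 kcal/mol of that; in 939 of the 1,083 ranked pairs the lower member stays the same; one reaction energy alone shifts by 0.7 kcal/mol in the median, more than the 0.6 kcal/mol of a difference but short of double; what is measured is the change of the kind of energy, not the error of the harmonic treatment. This pair's own difference changes by 1.6 kcal/mol between the two settings, outside the rule's 1.2 kcal/mol; no ranking can be given in electronic energy; in free energy the cyclobutyl member is the lower.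

How often such an estimate holds was counted on some computed cases of the class; for further cases it may hold less often.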